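`C[N-:7][N+:2]#[C:1]c1ccc(F)cc1.CO[C:5]#[CH:9]`

Ring to keep in view: C1, N2, N7, C5 and C9, the five reacting atoms that make up the ring at the saddle point of `C[N-:7][N+:2]#[C:1]c1ccc(F)cc1.CO[C:5]#[CH:9]>>CO[c:5]1[n:7](C)[n:2][c:1](-c2ccc(F)cc2)[cH:9]1`.

The step drawn here, read from left to right, is a 1,3-dipolar cycloaddition of a nitrile imine to an alkyne.

The nitrile imine is `C[N-:7][N+:2]#[C:1]c1ccc(F)cc1`. Its reacting chain runs C1, N2, N7. C1 is triple-bonded to N2 and carries a para-fluorophenyl group, with the fluorine on the benzene ring opposite the carbon attached to C1. N2 has the formal positive charge and bears nothing beyond its two neighbours in the chain. N7 has the formal negative charge, is single-bonded to N2 and carries a methyl group. The two formal charges cancel, so the molecule as a whole is neutral.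

The alkyne is `CO[C:5]#[CH:9]`. C5 and C9 are joined by the triple bond. C5 carries a methoxy group through its oxygen, and C9 is the terminal end, with one hydrogen.

Now the pairing, as drawn. C1-C9 forms between the aryl-bearing carbon of the nitrile imine and the hydrogen-bearing end of the alkyne. N7-C5 forms between the methyl-bearing nitrogen and the methoxy-bearing carbon. Two bonds form and none breaks. C1-N2 and C9-C5 are both triple in the reactants and both stop being triple, each ending up as a bond of the new ring.

The product is an uncharged pyrazole, with the ring closed by C1-C9 and N7-C5. C1 bears the aryl group, N7 the methyl group, C5 the methoxy group and C9 its hydrogen, while N2 bears no substituent. The methoxy carbon stands next to the methyl nitrogen, and the CH carbon C9 stands between C5 and C1.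

B3LYP-D3(BJ)/def2-SVP for energies, geometries and harmonic frequencies alike, ideal gases at 298.15 K and 1 atm each; in this class two molecules meet at the saddle point, and barriers count from the separated molecules. Added here are the changes in zero-point energy and thermal enthalpy and the entropy term, which is minus the temperature times the change in entropy. 3.8 kcal/mol in electronic energy, 16.7 kcal/mol in free energy: a correction of +12.9 kcal/mol. The entropy term alone comes to +12.7 kcal/mol: at the saddle point two molecules move as one unit, and free motion has turned into vibration. Four in five of 108 counted reactions of the class show a correction from +11.3 kcal/mol to +13.9 kcal/mol, median +12.3 kcal/mol; here it lies inside that range. For a further reaction of the class: its electronic barrier plus 12.3 kcal/mol, margin 1.6 kcal/mol: enough in at least four of five counted reactions. Here: 3.8 kcal/mol plus 12.3 kcal/mol makes 16.1 kcal/mol, against 16.7 kcal/mol computed: 0.6 kcal/mol apart, inside the margin.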